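Which bonds have to be made and which have to be broken? Read them off the reaction as drawn: `N#CC/[CH:6]=[CH:4]/[CH2:5][O:7][C:9]#[N:1]>>N#CC[C@@H:6]([CH:4]=[CH2:5])[N:1]=[C:9]=[O:7]`. N1-C6 forms and O7-C5 breaks, and those are the two bonds that appear or vanish in this step.

Now walk along the reactant from the left. A cyano group stands on a methylene carbon, and that methylene carbon is attached to C6. C6 is double-bonded to C4. C4 carries C5, a methylene carbon, and C5 carries O7. O7 is joined to C9, and C9 is triple-bonded to N1. You are looking at an open chain with a cyanate group at one end.

Where does N1 have to go? It must reach C6, the carbon at the other end of the three-carbon unit from C5. What does that do to the bonds in between? Take the carbons: C5-C4 rises to a double bond and C4-C6 drops to a single bond. Take the cyanate end: C9-O7 rises to a double bond and N1-C9 drops to a double bond.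

What do you have in the product? C6 now holds four different groups: a hydrogen, the cyanomethyl group, a vinyl group made of C4 and C5, and N1. That makes C6 a stereocentre, and the product is drawn with one configuration there. N1, C9 and O7 now form an isocyanate group.

Count the atoms involved: N1, C9, O7, C5, C4 and C6. At the saddle point these reacting atoms form a ring of six atoms.

How high is the pass over that saddle point?

No structure was relaxed in a solvent: each number there rests on single points at the gas-phase geometries and is set against the gas phase; energies are electronic, at B3LYP-D3(BJ)/def2-SVP, the barrier counted from the minimum at the reactant end of the path; 0.5 kcal/mol or less counts as about the same. The calculation finds a barrier of 13.7 kcal/mol in the gas phase. In the conductor-like model acetonitrile raises the barrier by 0.6 kcal/mol and toluene raises it by 0.3 kcal/mol: the second counts as about the same as in the gas phase. In SMD acetonitrile raises the barrier by 0.2 kcal/mol and toluene leaves it unchanged to the tenth of a kcal/mol: both count as about the same as in the gas phase. For each solvent the two continuum models, the conductor-like one and SMD, give barriers within 0.5 kcal/mol of each other. By charge is meant the IAO charge. The labelled atoms are N1, C9, O7, C5, C4 and C6 of the chain as drawn, and at them N1-C6 forms, O7-C5 breaks, C9-O7 and C5-C4 rise to double bonds, N1-C9 drops to a double bond and C4-C6 drops to a single bond. The labelled atoms bear 0.24 e more charge, whatever its sign, at the transition state than at the reactant end of the path. In every 100 steps computed alike whose labelled atoms bear over 0.10 e more charge, signs aside, at the transition state, acetonitrile in the conductor-like model lowers the barrier in 71, raises it in 9 and leaves it about the same in 20: this step belongs to the 9 with the higher barrier; in SMD acetonitrile leaves this step's barrier about the same.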